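The bonds to be made are named by the labels of `O=[C:1]=[CH:5]Cl.C[C:2]1=[CH:3]C1>>C[C@@:2]12C[C@@H:3]1[C:1](=O)[C@H:5]2Cl`: C5-C2 and C1-C3. As drawn, from left to right, this step is a [2+2] cycloaddition of a ketene with an alkene to a cyclobutanone.

The ketene `O=[C:1]=[CH:5]Cl` has the oxygen on C1, which is doubly bonded to C5, and C5 bears the chlorine and one hydrogen. The alkene `C[C:2]1=[CH:3]C1` is a cyclopropene, with C2 and C3 as the doubly bonded pair of its three-membered ring; C2 bears a methyl group and C3 one hydrogen. C5-C1 drops to a single bond, and so does C3-C2. In the product `C[C@@:2]12C[C@@H:3]1[C:1](=O)[C@H:5]2Cl`, a four-membered ring of C1, C3, C2 and C5 shares the C3-C2 bond with the three-membered ring. C1 is the ketone carbon of that ring, flanked by C3 and the chlorine-bearing C5, and C2 has four carbon neighbours. Configuration is drawn at C2, C3 and C5.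

Nothing was optimised in a solvent model: the gas-phase geometries are kept, and the energy in such a model is computed on them as they are; a barrier is counted from the separated molecules; the barriers told here are electronic energies, all at B3LYP-D3(BJ)/def2-SVP. This step's barrier is 5.7 kcal/mol in the gas phase and 2.0 kcal/mol in a conductor-like polarizable continuum model of acetonitrile, a shift of -3.7 kcal/mol with the change of medium. Among the steps counted for the class, 72 in all, the same change of medium shifts the barrier by -3.5 kcal/mol in the median, and by -5.8 kcal/mol to -1.8 kcal/mol in eight of ten; this step, itself counted, lies within that span. If a further step of this class is in question, take 3.5 kcal/mol off the value in the gas phase, and the result estimates that step's barrier in the conductor-like model of acetonitrile, in most cases within 2.3 kcal/mol (so far does the span reach from its median); what the margin covers is the shift's spread among the counted steps, not a model's error; with 2.3 kcal/mol of margin on 3.5 kcal/mol, eight cases of ten share the sign of the shift, while its size runs from -5.8 kcal/mol to -1.8 kcal/mol. Worked through for this step, 5.7 kcal/mol less 3.5 kcal/mol equals 2.2 kcal/mol; in the conductor-like model of acetonitrile the calculation finds 2.0 kcal/mol, a distance of 0.2 kcal/mol, inside the margin; without the 3.5 kcal/mol of the rule the gap is 3.7 kcal/mol.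

How often such an estimate holds was counted on some computed cases of the class; for further cases it may hold less often.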